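`COC(=O)C[N@@+:1](C)([CH2:3][C:2]#[CH:6])[O-:9]>>COC(=O)C[N:1](C)[O:9][CH:6]=[C:2]=[CH2:3]`

`C[N@@+:1](c1ccccc1)([CH2:3][C:2]#[CH:6])[O-:9]>>C[N:1](c1ccccc1)[O:9][CH:6]=[C:2]=[CH2:3]`

Each of the two reactions drawn here, read from left to right, is a [2,3] shift of propargylamine N-oxides to O-allenyl hydroxylamines.

One group differs between the two structures: the group on N1. In the (methoxycarbonyl)methyl member it is a methylene carrying a methyl ester, and that methylene carbon is the atom bound to N1. In the phenyl member it is a benzene ring, bound to N1 through one ring carbon.

Note to self on the shared part. Each reactant has four bonds at N1, which bears the positive formal charge: to the varied group, to a methyl, to O9, which bears the negative formal charge, and to C3. C3 is a methylene attached to the alkyne C2 and C6, with C6 the terminal carbon bearing a hydrogen.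

The bond changes are the same in both reactions. C6-O9 forms and C3-N1 breaks. C2-C3 rises to a double bond, and C6-C2, a triple bond in the reactant, is drawn double in the product. The varied group sits directly on N1, an atom that loses a bond.

Each product is neutral. N1 has three single bonds, to the varied group, the methyl and O9. O9 links N1 to C6, and C6, C2 and C3 make up the allene, which ends in a methylene at C3.

At 1.0 kcal/mol or less a gap counts as too close to call; the energies at both levels rest on the geometries optimised at B3LYP-D3(BJ)/def2-SVP; all barriers here are electronic energies in the gas phase; a barrier means, for both members, the height above the reactant at its lowest located minimum.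

The (methoxycarbonyl)methyl member comes to a barrier of 26.6 kcal/mol at M06-2X/def2-TZVP, the phenyl member to one of 23.8 kcal/mol: the phenyl member has the lower barrier, by 2.8 kcal/mol.

The (methoxycarbonyl)methyl member's barrier stands at 24.6 kcal/mol and the phenyl member's at 22.6 kcal/mol at ωB97M-V/def2-TZVP: the phenyl member has the lower barrier, by 2.0 kcal/mol.

Set against M06-2X/def2-TZVP, ωB97M-V/def2-TZVP moves the (methoxycarbonyl)methyl member's barrier by -2.0 kcal/mol and the phenyl member's by -1.2 kcal/mol; the gap, the phenyl member's barrier less the (methoxycarbonyl)methyl member's, goes from -2.8 kcal/mol to -2.0 kcal/mol: a move of 0.8 kcal/mol.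

Across 46 counted pairs of 36 reactions in this class, by size, the median move is 1.4 kcal/mol for a barrier and 0.2 kcal/mol for a gap, and eight gaps of ten move by 0.3 kcal/mol or less; where the gap is called at M06-2X/def2-TZVP, in 22 pairs, the order holds at ωB97M-V/def2-TZVP in 18, turns in none and is too close to call in 4; the class's count takes in this pair too.

Where a further pair of the class comes in, what the gap is at M06-2X/def2-TZVP serves as the estimate at ωB97M-V/def2-TZVP, and eight of ten stay within 0.3 kcal/mol of that; against a gap's 0.2 kcal/mol, a barrier's own median move is 1.4 kcal/mol: twice as much or more; these numbers leave aside how near either level comes to the truth.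

Worked on this pair: a move of 0.8 kcal/mol, beyond the allowance of 0.3 kcal/mol; the pair's order holds: the phenyl member has the lower barrier at M06-2X/def2-TZVP and at ωB97M-V/def2-TZVP.

How often such an estimate holds was counted on some computed cases of the class; for further cases it may hold less often.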